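`C[B:8](C)[C@H:4]1[CH:1]=[CH:2][CH:9]=[C:5]1F`

A: One group separates the two structures: the one on C5, fluoro in one member and bromo in the other. The fluoro step is drawn as `C[B:8](C)[C@H:4]1[CH:1]=[CH:2][CH:9]=[C:5]1F>>C[B:8](C)[C@@H:1]1[CH:4]=[C:5](F)[CH:9]=[CH:2]1`, and the bromo reactant is `CB(C)[C@H]1C=CC=C1Br`.

B: Read the ring for me. What moves?

A: Each reactant is a five-membered carbon ring with a boron atom carrying two methyl groups. Boron travels between neighbouring ring atoms: B8-C4 breaks and B8-C1 forms. C4-C5 and C2-C9 rise to double bonds, while C1-C2 and C9-C5 drop to single bonds.

B: And the group, where does it stand relative to all that?

A: C5 is bonded to C4, the atom that loses boron, and to C9. The group sits next to an atom that loses a bond, on a carbon that shares in the shift of the double bonds. C4 stands between C5 and C1.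

B: Two things are open, then. Does the change of group touch the barrier? And does B8-C4, the bond beside the group, look different at the transition state from one member to the other?

A: Take the barrier. Energies are given in electronic energy at ωB97M-V/def2-TZVP//B3LYP-D3(BJ)/def2-SVP in the gas phase, unless something else is named, and a barrier is counted from the reactant at its lowest located minimum. In the calculation, from the bromo member to the fluoro member the barrier in electronic energy above the reactant at its lowest located minimum at ωB97M-V/def2-TZVP//B3LYP-D3(BJ)/def2-SVP in the gas phase goes down by 1.2 kcal/mol, from 4.3 kcal/mol to 3.1 kcal/mol.

B: Now the bond beside the group. How long is B8-C4 at each saddle point?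

A: The optimised structures show a B8-C4 distance of 1.76 Å at the transition state of the fluoro member and a B8-C4 distance of 1.79 Å at the transition state of the bromo member.

B: And B8-C1, the bond that forms? How does it stand against B8-C4 inside each member?

A: B8-C1 at the transition state of the fluoro member, 1.79 Å, and B8-C4, 1.76 Å, are about the same, and B8-C1 at the transition state of the bromo member, 1.78 Å, and B8-C4, 1.79 Å, are about the same.

B: What does the rest of the saddle point look like, side by side?

A: The bond orders are of Wiberg's kind, in the IAO basis, at B3LYP-D3(BJ)/def2-SVP. The two members are about the same in the B8-C1 distance, the mean share of their change in bond order that the two forming and breaking bonds have made and the synchronicity, all at the transition state. As for its place on the path, the transition state is central in both members.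

B: Where does each member end up, once boron sits on C1?

A: At the end of the step, the reaction energy in electronic energy between the separate, relaxed molecules of the two sides at ωB97M-V/def2-TZVP//B3LYP-D3(BJ)/def2-SVP in the gas phase for the bromo member, 1.0 kcal/mol, is higher than that for the fluoro member, -0.1 kcal/mol.

B: One more look: what does the barrier come to with the method used for the geometries?

A: Computed that way, the barrier in electronic energy above the reactant at its lowest located minimum at B3LYP-D3(BJ)/def2-SVP in the gas phase for the fluoro member, 3.5 kcal/mol, is lower than that for the bromo member, 4.7 kcal/mol.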